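At the reactant end of the path, before any bond has started to change, two separate molecules are present, and the reaction as drawn runs `N#CC[N:6]=[N+:3]=[N-:8].[CH:9]#[CH:7]>>N#CC[n:6]1[n:3][n:8][cH:7][cH:9]1`. As drawn, from left to right, this step is a 1,3-dipolar cycloaddition of an azide to an alkyne.

The azide is `N#CCN=[N+]=[N-]`, a chain of three nitrogen atoms carried on a methylene carbon, which in turn carries a cyano group. The alkyne is `C#C`, ethyne: two carbon atoms joined by a triple bond, each with one hydrogen atom. In the labelled azide, `N#CC[N:6]=[N+:3]=[N-:8]`, N6 is the nitrogen attached to the methylene carbon, N3 is the central nitrogen with the formal positive charge, and N8 is the terminal nitrogen with the formal negative charge. In the labelled alkyne, `[CH:9]#[CH:7]`, the two carbons are C9 and C7.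

Now the groups at these atoms. N6 bears the cyanomethyl group: its methylene carbon is bonded directly to N6, and the cyano group stands on that methylene carbon, one atom away from N6. N3 and N8 bear no substituent. C7 and C9 each bear one hydrogen atom and no other group. As drawn, the two alkyne carbons are alike, and exchanging their labels leaves the drawn product unchanged.

Two new bonds are needed. N6-C9 forms between the substituted end of the azide chain and one alkyne carbon. N8-C7 forms between the unsubstituted end of the chain and the other alkyne carbon. The drawn structures mark no bond as broken. C9-C7, a triple bond in the alkyne, stands in the product as a ring bond between two carbons that each keep their hydrogen atom. N3-N8, drawn as a double bond in the azide, also stands in the product as a ring bond.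

The product is `N#CC[n:6]1[n:3][n:8][cH:7][cH:9]1`. Its atoms run round the ring as N6, N3, N8, C7, C9, and the bond from C9 back to N6 completes the circuit. The drawn product holds a five-membered ring of three nitrogen atoms and two carbon atoms, and it carries no formal charges. The cyanomethyl group stands outside this ring, on a ring nitrogen, and none of its own bonds is among those that change.

Counted from the complex of the two partners, the energies are electronic, at B3LYP-D3(BJ)/def2-SVP in the gas phase; how far a bond has come is measured by the share made of its change in Wiberg bond order from end to end of the path. The barrier comes to 16.9 kcal/mol, the reaction energy to -71.6 kcal/mol. At the saddle point N6-C9 measures 2.21 Å (bond order 0.27) and N8-C7 measures 2.16 Å (bond order 0.31). The 145 steps of its class, computed alike, have a median of 22% for how far the two forming bonds have come at the saddle point, and eight of ten lie between 21% and 24%; here it is 22% on the mean: this step lies at that median. Cut in two at their median reaction energy, -66.6 kcal/mol, these steps part so: the more downhill half has its saddle points at a median of 21%, the other half at 22%: in this class the two halves do not part clearly; this step is of the more downhill half. Over 87 classes computed alike the classes' saddle points lie at a median of 27% in the most downhill third of the classes, by their median reaction energies (-107.9 kcal/mol to -31.5 kcal/mol), of 39% in the middle third and of 51% in the third at the uphill end (-9.5 kcal/mol to +39.7 kcal/mol); this step's class, at -66.6 kcal/mol, stands in the first third; for related steps textbooks know this direction, the more downhill the earlier the saddle point, as the Hammond postulate.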